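Let us put the first member on the board: `Clc1ccc([N:3]=[N+:1]=[N-:4])cc1.C[C:5]1=[C:8](C)C(=O)OC1=O>>C[C@@:5]12C(=O)OC(=O)[C@:8]1(C)[N:4]=[N:1][N:3]2c1ccc(Cl)cc1`. We start with what sits on the reacting atoms. In the azide `[N-:4]=[N+:1]=[N:3]c1ccc(Cl)cc1` the chain runs N3, N1, N4; N3 carries the aryl ring, and the terminal N4 carries no group at all. In the partner `C[C:5]1=[C:8](C)C(=O)OC1=O` the double bond joins C5 and C8, and each of these carbons bears one methyl group and one carbonyl carbon of a ring of five atoms.

We can now draw what has to happen. Two new bonds form, N3-C5 and N4-C8, and the reacting atoms make a ring of five atoms at the transition state. C5-C8 drops to a single bond, and N3-N1 drops to a single bond.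

What differs between the members is the group on N3. Beside the 4-chlorophenyl azide we write `N#Cc1cccc([N:3]=[N+:1]=[N-:4])c1`, `[N-:4]=[N+:1]=[N:3]c1c(F)c(F)c(F)c(F)c1F` and `[N-:4]=[N+:1]=[N:3]c1cccc(Cl)c1`, the 3-cyanophenyl, pentafluorophenyl and 3-chlorophenyl azides. Three of these rings have one substituent: chlorine para to the carbon bonded to N3 in 4-chlorophenyl, chlorine meta to it in 3-chlorophenyl, and the cyano group meta to it in 3-cyanophenyl. These three keep hydrogen on both ring carbons next to the carbon bonded to N3. The pentafluorophenyl ring stands apart, with fluorine on all five remaining ring carbons, those two neighbours included.

What might the drawings alone lead someone to say? The forecaster reasoned that the azide would be the donor toward this electron-poor alkene. It reasoned that withdrawal of electrons on the ring would slow the addition. The forecaster judged that the para chlorine would give some density back to the ring carbon bearing N3 and that 4-chlorophenyl would be the least deactivated of the three. The forecaster expected the meta chlorine to withdraw with nothing given back, which would place 3-chlorophenyl above it. The forecaster thought that the cyano group would withdraw more strongly than chlorine and that 3-cyanophenyl would carry the highest barrier of the three. Pentafluorophenyl should be a different case: the two fluorines next to N3 would force the azide out of the plane of the ring. The forecaster reasoned that the lost conjugation would make bending cheaper. The forecaster judged that this saving would outweigh the withdrawal by five fluorines and that pentafluorophenyl would have the lowest barrier of all four.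

Now we turn to the energies. The setting, unless another is named: electronic energy, ωB97M-V/def2-TZVP//B3LYP-D3(BJ)/def2-SVP, the gas phase, with a barrier measured from the separated molecules. The blind forecast that the barriers would rise in the order the pentafluorophenyl member, the 4-chlorophenyl member, the 3-chlorophenyl member and the 3-cyanophenyl member holds as far as the calculation tells them apart: in rising order of the barrier in electronic energy above the separated molecules at ωB97M-V/def2-TZVP//B3LYP-D3(BJ)/def2-SVP in the gas phase: the pentafluorophenyl member, 17.3 kcal/mol; the 4-chlorophenyl member, 19.7 kcal/mol, and the 3-chlorophenyl member, 19.9 kcal/mol, and the 3-cyanophenyl member, 20.0 kcal/mol, about the same. Across the four members the calculation leaves a range of 2.7 kcal/mol between the lowest and the highest value of the barrier in electronic energy above the separated molecules at ωB97M-V/def2-TZVP//B3LYP-D3(BJ)/def2-SVP in the gas phase in the series.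

Does the reaction energy change from member to member along with the barrier? In rising order of the reaction energy in electronic energy between the separate, relaxed molecules of the two sides at ωB97M-V/def2-TZVP//B3LYP-D3(BJ)/def2-SVP in the gas phase: the pentafluorophenyl member, -22.0 kcal/mol; the 4-chlorophenyl member, -20.4 kcal/mol, and the 3-chlorophenyl member, -20.2 kcal/mol, and the 3-cyanophenyl member, -20.1 kcal/mol, about the same.

Next we look at the two new bonds in the optimised saddle points. N3-C5 at the transition state of the 4-chlorophenyl member, 2.09 Å, is longer than N4-C8, 2.04 Å. N3-C5 at the transition state of the 3-chlorophenyl member, 2.09 Å, is longer than N4-C8, 2.04 Å. N3-C5 at the transition state of the 3-cyanophenyl member, 2.09 Å, is longer than N4-C8, 2.04 Å. N3-C5 at the transition state of the pentafluorophenyl member, 2.08 Å, and N4-C8, 2.06 Å, are about the same.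

How far have these bonds come? For that we fix our terms: the charges are IAO charges and the bond orders are of Wiberg's kind, in the IAO basis, at B3LYP-D3(BJ)/def2-SVP. The transition state is central in all four members. N3-C5 has covered 38% of the way to its product bond order at the transition state of the 4-chlorophenyl member, and N4-C8 has covered 44% of the way to its product bond order. Turning to the pentafluorophenyl member, N3-C5 has covered 38% of the way to its product bond order at the transition state of the pentafluorophenyl member, and N4-C8 has covered 43% of the way to its product bond order.

Now the charge on the terminal nitrogen, N4. The calculation places -0.14 e on N4 at the transition state of the 4-chlorophenyl member and -0.14 e on N4 at the transition state of the 3-chlorophenyl member. Beside these stand -0.13 e on N4 at the transition state of the 3-cyanophenyl member and -0.12 e on N4 at the transition state of the pentafluorophenyl member.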